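`C=[C:11]1NC(C)(N)[CH:6]([NH2:10])[CH2:5]1>>C=[C:11](NC(C)(N)[CH:6]=[CH2:5])[NH2:10]` is the first reaction and `C[c:4]1[c:1](N)[o:12][nH][c:2]1=O>>C[C:4]#[C:1]N.O=[C:2]1N[O:12]1` is the second reaction. Do the barriers of these reactions keep their order, and their distance from each other, on the way from electronic energy to free energy?

Before any energy is brought in, what do the drawings themselves say? Begin with the first reaction. Its reactant `C=[C:11]1NC(C)(N)[CH:6]([NH2:10])[CH2:5]1` is a five-membered ring of four carbons and one nitrogen. C11 is a ring carbon that carries a methylene group outside the ring by a double bond. Its ring neighbours are the ring nitrogen on one side and C5 on the other. C5 is a methylene member of the ring. C6 stands beside it and bears the amino nitrogen N10, which lies outside the ring. The remaining ring carbon, between C6 and the ring nitrogen, carries a methyl group and a second amino group. Which bonds must change? C11-N10 forms. C11-C5 breaks, and N10-C6 breaks. C6-C5 rises to a double bond. One bond forms and two break, and the reacting atoms C11, N10, C6 and C5 form a ring of four atoms at the transition state. What is there at the end that was not there at the start? The product `C=[C:11](NC(C)(N)[CH:6]=[CH2:5])[NH2:10]` is an open chain. C5 and C6 now make up a vinyl group on the carbon that holds the methyl and the amino group. N10 sits on C11, which keeps its methylene group and its bond to the nitrogen that was in the ring.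

Now the second reaction. Its reactant `C[c:4]1[c:1](N)[o:12][nH][c:2]1=O` is also a five-membered ring, here of three carbons, one nitrogen and one oxygen. C4 bears a methyl group and C1 bears an amino group. O12 is the ring oxygen, placed between C1 and the ring nitrogen, which carries a hydrogen. C2 is the carbonyl carbon, placed between that nitrogen and C4. Which bonds must change here? C2-O12 forms. C2-C4 breaks, and C1-O12 breaks. Again one bond forms and two break, and the reacting atoms C2, O12, C1 and C4 form a ring of four atoms at the transition state. What comes out? One product, `C[C:4]#[C:1]N`, is a chain in which C4 and C1 are drawn with a triple bond between them, the methyl group still on C4 and the amino group still on C1. The other product, `O=[C:2]1N[O:12]1`, is a three-membered ring of C2, the nitrogen and O12, with the carbonyl oxygen still on C2.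

Where are the two alike, read off the drawings alone? Each starts from a five-membered ring that holds a nitrogen with a hydrogen on it, and each ring bears a methyl and an amino group. Where do they part? One ring holds an oxygen and a carbonyl group and the other holds neither. One has a methylene group outside the ring. One ends with a new double bond in a chain, the other with a triple bond and a small ring. What of the count of molecules, and of hydrogen? The second reaction's one reactant molecule ends as two molecules, the first reaction's stays one; in neither is a hydrogen among the atoms whose bonds form or break. The drawings part in much else besides.

At which level do the energies stand, and from where is each barrier counted? The level is ωB97M-V/def2-TZVP on geometries from B3LYP-D3(BJ)/def2-SVP in the gas phase throughout; each barrier is counted from the minimum at the reactant end of the path. From where do the terms beyond the electronic energy come? Temperature 298.15 K; zero-point and thermal terms from the frequencies at B3LYP-D3(BJ)/def2-SVP. The first reaction's barrier in kcal/mol: electronic energy 91.2; with zero-point energy 88.7; enthalpy 88.3; free energy (harmonic, 1 atm) 89.5; free energy (low modes after Grimme, 1 M) 89.3. The barrier of the second reaction, kind by kind, in kcal/mol: 95.5 (electronic energy), 92.5 (with zero-point energy), 92.6 (enthalpy), 92.3 (free energy, harmonic, 1 atm), 92.2 (free energy, low modes after Grimme, 1 M).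

What does zero-point energy do to each barrier? Zero-point energy shifts the second reaction's barrier by -3.0 kcal/mol and the first reaction's by -2.5 kcal/mol; 0.5 kcal/mol lies between the two steps, and the lower one is the second reaction's. And the step that leads on from enthalpy? In the calculation, from enthalpy to free energy (harmonic, 1 atm) the first reaction's barrier shifts by +1.2 kcal/mol and the second reaction's by -0.3 kcal/mol; 1.5 kcal/mol lies between the two steps, and the higher one is the first reaction's. How do the two zero-point steps stand among other computed reactions of their own kind? The first reaction's zero-point step, -2.5 kcal/mol, lies between the first and the last tenth of the 5,363 computed reactions in which one molecule stays one: median -2.2 kcal/mol, first and last tenth -3.9 kcal/mol and -0.9 kcal/mol. -3.0 kcal/mol is the second reaction's zero-point step; the 1,588 computed reactions in which one molecule ends as more have a median of -4.2 kcal/mol, with the first tenth at -6.1 kcal/mol and the last at -2.3 kcal/mol: it lies between the two tenths. Does the change of standard state have a part in any of this? A move of the standard state from 1 atm to 1 M changes neither free-energy barrier: one species goes in and one saddle point comes out in each reaction. Now the opening question can be taken up: the second reaction's barrier is the higher in both: by 4.3 kcal/mol in electronic energy and by 2.9 kcal/mol in free energy (low modes after Grimme, 1 M), a gap narrower by 1.4 kcal/mol. How often do pairs like this one behave alike in the zero-point step? The zero-point step is the lower for the reaction whose molecule ends as more, as in 66 of 100 pairs of this kind.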